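Student: Two small nitrogen compounds meet in this step; which atoms react, and what do those atoms carry?

Tutor: Begin with the drawing, `C=[C:3](C)[NH:1]N.C/[N:4]=[CH:6]\N>>C=[C:3](C)[N:4](C)[C@H:6](N)[NH:1]N`. The molecule `C=[C:3](C)[NH:1]N` is a substituted hydrazine: N1 bears one hydrogen and an amino group, and its neighbour C3 bears a methyl group and a double bond to a methylene end. The molecule `C/[N:4]=[CH:6]\N` is an amidine: C6 bears one hydrogen and an amino group, and N4, double-bonded to C6, bears a methyl group. The bonds that change in this step: two carbon-nitrogen bonds form, a carbon-nitrogen bond breaks and a carbon-nitrogen double bond becomes a single bond; the members of its class, steps that start from two molecules, drawn from a public data set and recomputed here, share this pattern. For the class it counts which bonds change and which of them share an atom, nothing else in the molecules; no member has more than 10 non-hydrogen atoms.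

Now put labels on those changes. C6-N1 forms, N4-C3 forms, N1-C3 breaks, and C6-N4 drops to a single bond. Each of the four reacting atoms has a share in two of these bonds: N1 in C6-N1 and N1-C3, C3 in N1-C3 and N4-C3, N4 in N4-C3 and C6-N4, C6 in C6-N4 and C6-N1. At the saddle point, C3, N1, C6 and N4 form a ring of four atoms. What is new in the product, `C=[C:3](C)[N:4](C)[C@H:6](N)[NH:1]N`, is the pair of bonds C6-N1 and N4-C3: N4 bears C3, C6 and the methyl group, N1 bears C6, its hydrogen and its amino group, and C6 is a stereocentre bearing hydrogen, the amino group, N1 and N4.

The two barriers told here count from the separated molecules; in this class two molecules meet at the saddle point; all at B3LYP-D3(BJ)/def2-SVP, geometries and harmonic frequencies too, as ideal gases at 298.15 K and 1 atm each. To the electronic barrier are added the changes in zero-point energy and thermal enthalpy and the entropy term, which is minus the temperature times the change in entropy. +15.0 kcal/mol: that is the correction of this step, whose barrier is 53.2 kcal/mol in electronic energy and 68.2 kcal/mol in free energy. By itself the entropy term is +14.8 kcal/mol: two molecules that moved freely are one unit at the saddle point, and that motion is now vibration. Among 102 steps of this class the correction runs from +12.0 kcal/mol to +15.1 kcal/mol in four cases of five, with +13.9 kcal/mol as its median; the step told here lies inside that range. An estimate for a further step of the class: its electronic barrier and 13.9 kcal/mol on top, give or take 1.9 kcal/mol; at least four counted steps in five bear that out. The rule's answer for this step is 67.1 kcal/mol, the calculated barrier 68.2 kcal/mol; they part by 1.1 kcal/mol: inside the margin.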